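Student: In `C=[C:4](C)[NH:7]N.N[CH:3]=[O:1]>>C=[C:4](C)[O:1][CH:3](N)[NH:7]N`, which bonds change, and what barrier do I allow for on a step of this kind?

Tutor: Two bonds have to be made, N7-C3 and C4-O1; N7-C4 has to be broken; and C3-O1 drops to a single bond. What is called its class here: steps of two public data sets, computed anew, whose bonds form, break and change in order between the same elements and in the same pattern as this one's.

Take the two molecules in turn. The one carrying N7 is a hydrazine with an isopropenyl group on one nitrogen. N7 bears one hydrogen and a second nitrogen, which ends the chain as an amino group, and a single bond joins N7 to C4. C4 is an alkene carbon: besides N7 it bears a methyl group and a double bond to a methylene end. The partner is formamide. C3 bears one hydrogen and an amino group, and a double bond joins it to O1, which bears nothing else.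

Four atoms react, then: N7 and C4 from the hydrazine, C3 and O1 from formamide. The bond that breaks lies inside the hydrazine, and the bond that drops to a single bond lies inside formamide. Both new bonds run between the two molecules, one from each end of the broken link: N7 attaches to C3, and C4 attaches to O1. At the saddle point, N7, C3, O1 and C4 form a ring of four atoms. As drawn, no hydrogen changes its place, and the double bond from C4 to the methylene end is the same on both sides of the arrow.

In the product, O1 links C3 and C4, so C4 bears an oxygen where it bore N7. C3 is now a saturated carbon bearing hydrogen, the amino group, O1 and N7.

Both barriers are electronic energies in the gas phase, counted from the separated molecules, on geometries from B3LYP-D3(BJ)/def2-SVP. From M06-2X/def2-TZVP to ωB97M-V/def2-TZVP this step's barrier goes from 62.8 kcal/mol to 61.4 kcal/mol: by -1.4 kcal/mol. The 121 steps of its class computed alike show -1.0 kcal/mol in the median for that change, eight of ten between -2.4 kcal/mol and -0.1 kcal/mol: this step lies inside that span. What to allow for on a next step of this class computed alike: 1.4 kcal/mol around the barrier at M06-2X/def2-TZVP with the class's median added, as in eight of ten or more of these steps. On this step itself 62.8 kcal/mol with the median added gives 61.8 kcal/mol, 0.4 kcal/mol from the 61.4 kcal/mol at ωB97M-V/def2-TZVP: within that allowance; taken as it is, the barrier at M06-2X/def2-TZVP misses that at ωB97M-V/def2-TZVP by 1.4 kcal/mol; this step is one of the 121 steps counted.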